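Start with what you can read off the drawing, the reactant `C/[C:8](=[CH:7]/[C:2](=[O:1])C(F)(F)F)[O:5][C:6](=O)C1OCCO1`. C8 carries a methyl group and O5. C2 carries a trifluoromethyl group and the carbonyl oxygen O1. C7 links C2 to C8, and O5 is bonded to the acyl carbon C6. What has to happen? Look at the whole step: `C/[C:8](=[CH:7]/[C:2](C(F)(F)F)=[O:1])[O:5][C:6](=O)C1OCCO1>>C[C:8](/[CH:7]=[C:2](/C(F)(F)F)[O:1][C:6](=O)C1OCCO1)=[O:5]`. O1-C6 forms and O5-C6 breaks. C7-C8 drops to a single bond and C2-C7 rises to a double bond, while O1-C2 drops to a single bond and C8-O5 rises to a double bond.

Now make the change: replace the dioxolanyl group on C6 by a 2-fluorophenyl group, which gives `C/[C:8](=[CH:7]/[C:2](=[O:1])C(F)(F)F)[O:5][C:6](=O)c1ccccc1F`. Where does the new group sit? Directly on C6, the atom where one bond forms and another breaks.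

What would you expect from that? The forecaster pictured C6 bound to both oxygens at the transition state. It expected the acetal carbon of the dioxolanyl group to draw electrons from C6 and make that carbon a readier target for O1. The ring of the 2-fluorophenyl group should give up part of its conjugation with the carbonyl at that point, and that sacrifice should raise the barrier. The forecaster concluded that the dioxolanyl member would have the lower barrier, and it guessed a size for the gap.

Barriers are counted from the reactant at its lowest located minimum; unless something else is named they are given in electronic energy, in the gas phase, at ωB97M-V/def2-TZVP//B3LYP-D3(BJ)/def2-SVP. The blind forecast that the 1,3-dioxolan-2-yl member would have the lower barrier holds: the barrier in electronic energy above the reactant at its lowest located minimum at ωB97M-V/def2-TZVP//B3LYP-D3(BJ)/def2-SVP in the gas phase for the 2-fluorophenyl member, 16.2 kcal/mol, is higher than that for the 1,3-dioxolan-2-yl member, 14.9 kcal/mol. On the size of the gap, the blind forecast of 2.5 kcal/mol for the gap by which the 1,3-dioxolan-2-yl member would lie below the other, both barriers taken in electronic energy above the reactant at its lowest located minimum at ωB97M-V/def2-TZVP//B3LYP-D3(BJ)/def2-SVP in the gas phase, came out 1.2 kcal/mol too large, which counts as a hit. In the calculation, the barrier in electronic energy above the reactant at its lowest located minimum at ωB97M-V/def2-TZVP//B3LYP-D3(BJ)/def2-SVP in the gas phase of the 1,3-dioxolan-2-yl member lies 1.3 kcal/mol below that of the 2-fluorophenyl member.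

What do the two transition states look like? Ask about O1-C6 to begin with, the bond that reaches the carbon you changed. O1-C6 at the transition state of the 1,3-dioxolan-2-yl member, 1.81 Å, is longer than that bond at the transition state of the 2-fluorophenyl member, 1.76 Å. Then O5-C6: the dioxolanyl member shows an O5-C6 distance of 1.80 Å at the transition state of the 1,3-dioxolan-2-yl member, and the 2-fluorophenyl member shows an O5-C6 distance of 1.77 Å at the transition state of the 2-fluorophenyl member.

How far has each bond come? Bond orders are Wiberg bond orders in the IAO basis, at B3LYP-D3(BJ)/def2-SVP. In those terms, the two members are about the same in the share of its change in bond order that O1-C6 has made and the share of its change in bond order that O5-C6 has made, all at the transition state. And where does each saddle point sit on the path? The transition state is central in both members.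

Where does the step end? The reaction energy in electronic energy between the separate, relaxed molecules of the two sides at ωB97M-V/def2-TZVP//B3LYP-D3(BJ)/def2-SVP in the gas phase for the 2-fluorophenyl member, 0.3 kcal/mol, and that for the 1,3-dioxolan-2-yl member, 0.3 kcal/mol, are about the same.

Finally, the calculation also says that the barrier in electronic energy above the reactant at its lowest located minimum at B3LYP-D3(BJ)/def2-SVP in the gas phase for the 1,3-dioxolan-2-yl member, 10.6 kcal/mol, is lower than that for the 2-fluorophenyl member, 13.8 kcal/mol.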